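`C1C[C:6](=[CH2:8])[C:1]1=[CH2:9].COCC[CH:2]=[O:5]>>COCC[C@H:2]1[CH2:9][C:1]2=[C:6](CC2)[CH2:8][O:5]1`

`C1C[C:6](=[CH2:8])[C:1]1=[CH2:9].FC[CH:2]=[O:5]>>FC[C@H:2]1[CH2:9][C:1]2=[C:6](CC2)[CH2:8][O:5]1`

One class holds both reactions shown: taken from left to right as drawn, either one is a hetero-Diels-Alder reaction of a diene with a heterodienophile.

Same in the methoxymethyl member and the fluoro member: the diene on the left-hand side, a four-membered carbon ring whose neighbouring atoms C1 and C6 each carry an exocyclic methylene, C9 on C1 and C8 on C6. Also the same: the reacting end of the partner, an aldehyde with C2 double-bonded to O5. Left-hand side of each member: those two separate molecules. Right-hand side of each member: one molecule, with a new six-membered ring of C2, C9, C1, C6, C8 and O5, fused to the four-membered ring along C1-C6. New bonds in both: C9-C2 and C8-O5, both single. C9-C1, C6-C8 and C2-O5 each drop to a single bond, and C1-C6 rises to a double bond. The one changed group: methoxymethyl in the methoxymethyl member, fluoro in the fluoro member. On both sides of each reaction, that group stands on the methylene carbon bonded to C2. This places one carbon between the group and C2, an atom whose bonds change.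

The same structures, those optimised at B3LYP-D3(BJ)/def2-SVP, are used at both levels; gas phase and electronic energy are common to the four reaction energies; lower means further towards the negative; at 1.0 kcal/mol or less apart, two reaction energies are too close to call; right-hand side less left-hand side, taken between the separate, relaxed molecules of the two sides: that is either member's reaction energy.

The methoxymethyl member has a reaction energy of -15.0 kcal/mol at B3LYP/def2-SVP, the fluoro member one of -20.6 kcal/mol; the fluoro member's reaction energy is the lower of the two, by 5.6 kcal/mol.

At B3LYP-D3(BJ)/def2-SVP, -20.8 kcal/mol is computed as the reaction energy of the methoxymethyl member, -25.6 kcal/mol as that of the fluoro member: the fluoro member is lower in reaction energy by 4.8 kcal/mol.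

The difference, the fluoro member's reaction energy less the methoxymethyl member's, is itself a reaction energy: that of a formal exchange, the fluoro member's reaction run forwards and the methoxymethyl member's run backwards.

As the level changes, the methoxymethyl member's reaction energy shifts by -5.8 kcal/mol, the fluoro member's by -5.0 kcal/mol; the difference between the two changes by 0.8 kcal/mol, from -5.6 kcal/mol to -4.8 kcal/mol.

Within the class (1,499 counted pairs from 1,358 reactions), by size, reaction energies shift by 6.8 kcal/mol in the median and differences change by 0.4 kcal/mol; eight in ten differences change by no more than 1.3 kcal/mol; a lower member is named at B3LYP/def2-SVP in 1,148 pairs; at B3LYP-D3(BJ)/def2-SVP that member stays lower in 1,013, gives way in 6, and the call is too close in 129; this pair was itself counted for the class.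

For a pair of the class that was not counted, the difference at B3LYP-D3(BJ)/def2-SVP can be put equal to the one at B3LYP/def2-SVP, a rule that is off by 1.3 kcal/mol or less eight times out of ten; the ranking is kept in 1,013 of 1,148 ranked pairs; for a single reaction energy the median shift is 6.8 kcal/mol: at least twice a difference's 0.4 kcal/mol; agreement between the two settings is counted; the accuracy of either level is a separate matter.

This pair's own difference changes by 0.8 kcal/mol between the two settings, within the rule's 1.3 kcal/mol; the ranking is the same both times: the fluoro member lies lower at B3LYP/def2-SVP and at B3LYP-D3(BJ)/def2-SVP.

How often such an estimate holds was counted on some computed cases of the class; for further cases it may hold less often.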